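The part that moves here is the link between a carbonyl carbon and the nitrogen beside it, and you will meet that link in three molecules. Begin with case A, `CC1(C)C[C@H](c2cc(F)ccc2F)N(c2ccn3nc[c:4]([NH:3][C:2]([c:5]4cncc[n:6]4)=[O:7])c3n2)C1`. Its carbonyl carbon C2 carries the oxygen O7 and, through C5, a pyrazine ring in which N6 is the ring nitrogen beside C5. Its nitrogen N3 carries H3 and C4, a carbon in the five-membered ring of a fused pyrazolopyrimidine, and that fused system bears a pyrrolidine with two methyl groups and a difluorophenyl group.

Now take case B, `CCOC(=O)Nc1cc2c([c:9]([NH:13][C:12]([CH2:8]Br)=[O:11])n1)N=C(c1ccccc1)CO2`. Here C12 carries O11 and a bromomethyl group through C8, while N13 carries H13 and C9, a pyridine carbon beside the ring nitrogen. That pyridine also bears an ethyl carbamate and is fused to a six-membered ring that holds an oxygen, an imine nitrogen and a phenyl group.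

Last comes case C, `Fc1ccc(CC2CCN(CC[C:14](=[O:16])[NH:18][c:15]3cc[nH]n3)CC2)cc1`. In this one C14 carries O16 and a chain of methylene groups running to a piperidine nitrogen, and the piperidine bears a fluorobenzyl group at its far end. The nitrogen N18 carries H18 and C15, a carbon of a pyrazole ring.

The step, each time, is a rotation about the bond from carbon to nitrogen in an N-aryl amide. Keep your eye on the oxygen and on the two groups attached to each nitrogen as you read on. Both energies and geometries were computed with a neural network potential named OrbMol v2.

What stands beside the carbonyl oxygen at each end of the step? The side of O7 of case A is held by C4 in the form it leaves and by H3 in the form it reaches. In the form it leaves C9 of case B stands on the side of O11, and in the form it reaches H13 does. The side of O16 of case C is held by C15 in the form it leaves and by H18 in the form it reaches.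

What happens to the moving bond itself? C2-N3 of case A is 1.36 Å in the form it leaves, 1.44 Å at the transition state and 1.36 Å in the form it reaches. C12-N13 of case B goes from 1.36 Å in the form it leaves to 1.44 Å at the saddle point and to 1.37 Å in the form it reaches. In the form it leaves C14-N18 of case C is 1.36 Å, at the transition state 1.45 Å, in the form it reaches 1.37 Å.

And the contact between H3 and the pyrazine nitrogen in the first drawing? H3···N6 of case A goes from 2.2 Å in the form it leaves to 3.6 Å at the saddle point and to 3.9 Å in the form it reaches.

What else turns along the way? A turn about C4-N3 of case A comes with the motion, and the group joined through C2-C5 of case A turns as well. A turn about C9-N13 of case B comes with the motion, and the group joined through C12-C8 of case B turns as well. A turn about N18-C15 of case C comes with the motion.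

OrbMol v2 imitates ωB97M-V in def2-TZVPD. Now step back and compare the three drawings whole. These molecules differ in more than the groups next to the axis.

How do the barriers rank? The zero is the first minimum, in gas-phase electronic energy. The computation finds a saddle point 23.8 kcal/mol above the start for case A. Next you find a climb of 11.1 kcal/mol to the saddle point for case B. The third value is a saddle point 18.5 kcal/mol above the start for case C. One starting conformer of each molecule was followed.

Where does each step finish? The step of case A ends 3.1 kcal/mol above its start. The second minimum of case B sits 1.8 kcal/mol above the first. The step of case C ends 3.5 kcal/mol above its start. Each molecule has a single computed transition state here, and more may exist. Now set the three climbs side by side and read off the order. Ranked by rising barrier: case B, case C, case A.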